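`Cl[C:2][CH2:5]c1ccco1`

Same in both reactions: a carbene carbon, C2, that carries a chlorine and is bonded to a methylene carbon, C5. Same event too: H5 moves from C5 over to C2. H5-C2 forms, H5-C5 breaks, and C5-C2 rises to a double bond, with the chlorine staying on C2. Drawn with labels, the 2-furyl member is `Cl[C:2][CH2:5]c1ccco1>>Cl/[CH:2]=[CH:5]/c1ccco1` and the cyanomethyl member is `N#CC[CH2:5][C:2][Cl:4]>>N#CC/[CH:5]=[CH:2]/[Cl:4]`.

What differs is the group on C5, and nothing else. The 2-furyl group is a five-membered ring with one oxygen, bonded through the ring carbon next to that oxygen. The cyanomethyl group is a methylene carrying a cyano group. Either way the group stands directly on a reacting atom: C5 is the carbon that gives up H5.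

Open questions for later me: what does swapping the group do to the barrier, and how do the two bonds to H5 look at each saddle point?

Energies in these notes: the level is ωB97M-V/def2-TZVP//B3LYP-D3(BJ)/def2-SVP in the gas phase and the energies are given in electronic energy, unless something else is named; a barrier is counted from the reactant at its lowest located minimum. On the barrier itself, going from the 2-furyl member to the cyanomethyl member raises the barrier in electronic energy above the reactant at its lowest located minimum at ωB97M-V/def2-TZVP//B3LYP-D3(BJ)/def2-SVP in the gas phase by 2.7 kcal/mol, from 8.6 kcal/mol to 11.3 kcal/mol.

Now the saddle points. The group sits on C5, the carbon giving up H5. The bond to look at next is H5-C5. What length does it have in each member? The optimised structures have H5-C5 at 1.28 Å at the transition state of the 2-furyl member and H5-C5 at 1.31 Å at the transition state of the cyanomethyl member. Then the other end of the hop, the bond to the carbene carbon: H5-C2 at the transition state of the 2-furyl member, 1.36 Å, is longer than that bond at the transition state of the cyanomethyl member, 1.32 Å. How do the two bonds to H5 stand against each other within one member? In the calculation, H5-C2 at the transition state of the 2-furyl member, 1.36 Å, is longer than H5-C5, 1.28 Å, and H5-C2 at the transition state of the cyanomethyl member, 1.32 Å, and H5-C5, 1.31 Å, are about the same.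

Now bond orders: the bond orders are of Wiberg's kind, in the IAO basis, at B3LYP-D3(BJ)/def2-SVP. How much of the change in order have the two bonds to H5 made at the saddle point? The mean share of their change in bond order that the two forming and breaking bonds have made at the transition state of the 2-furyl member, 41%, is smaller than that at the transition state of the cyanomethyl member, 47%. And how evenly do they change? The synchronicity at the transition state of the 2-furyl member, 0.96, and that at the transition state of the cyanomethyl member, 0.97, are about the same. Where along the path does the saddle point sit? The transition state is central in both members. Where does the step end? The reaction energy in electronic energy between the separate, relaxed molecules of the two sides at ωB97M-V/def2-TZVP//B3LYP-D3(BJ)/def2-SVP in the gas phase for the cyanomethyl member, -58.0 kcal/mol, is higher than that for the 2-furyl member, -61.7 kcal/mol. For comparison, the barrier in electronic energy above the reactant at its lowest located minimum at B3LYP-D3(BJ)/def2-SVP in the gas phase for the cyanomethyl member, 12.6 kcal/mol, is higher than that for the 2-furyl member, 8.3 kcal/mol.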